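A forecaster looking at this step has the structures, the bonds that change, the level and the medium to go on, and no number of the calculation. No energy, no length and no charge lies in front of it.

The step as drawn is `[C-:4]#[O+:9].C[N:2](N)[C:7]#N>>C[N:2](N)[C:4](=[O:9])[C:7]#N`. Partner A is `[C-:4]#[O+:9]`, which bears C4 and O9, and partner B is `C[N:2](N)[C:7]#N`, which bears N2 and C7. N2 carries a methyl group and an amino group, and it is joined to C7, the carbon of the cyano group. In the drawn product C4 is bonded to N2, to C7 and to O9. C4-C7 forms, N2-C4 forms and N2-C7 breaks, so the carbon of carbon monoxide goes in between the two atoms that were joined.

How hard should this insertion be? The forecaster reasoned that the lone pair on N2 was delocalised into the cyano group. It concluded that N2-C7 should be shortened and strengthened and reluctant to let go. The forecaster pictured carbon monoxide as a poor partner for an insertion with no catalyst. Its carbon would have to donate toward C7 and accept from N2 at one time, in a triangular arrangement with the oxygen bent away. The forecaster argued that no metal or acid would be present to polarise the system, and it guessed a figure for the barrier on that footing.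

What should the transition state look like? The forecaster reasoned that so strong a bond would give way only when the new bonds were substantially made and the old one largely gone. It concluded that the transition state should be late. It expected N2-C4 to be the more advanced of the two forming bonds, with a nucleophilic nitrogen meeting an electrophilic carbonyl carbon. C4-C7 would become a single bond to a cyano carbon, and the forecaster expected it to be the longer one. It guessed a length for each.

How long is C4-C7, the bond that forms between the two carbons? The calculation has C4-C7 at 1.49 Å at the product end of the path and C4-C7 at 1.44 Å at the transition state. The forecast of 1.90 Å for C4-C7 was 0.46 Å too long.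

And the bond that forms between nitrogen and carbon? The optimised structures give N2-C4 at 1.37 Å at the product end of the path and N2-C4 at 1.83 Å at the transition state. The forecast of 1.70 Å for N2-C4 was 0.13 Å too short, which counts as a hit.

What happens to the bond that breaks? Its two entries are N2-C7 at 1.34 Å at the reactant end of the path and N2-C7 at 1.59 Å at the transition state.

The next question needs a measure: by bond order is meant the Wiberg bond order in the IAO basis, by charge the IAO charge, at B3LYP-D3(BJ)/def2-SVP. How far along the path do the bonds stand? The three bonds of the insertion carry a bond order of 1.02 for C4-C7 at the transition state, a bond order of 0.50 for N2-C4 and a bond order of 0.66 for N2-C7. The carbon-oxygen bond of partner A, for its part, has a bond order of 2.10 for C4-O9. Counted as progress, C4-C7 stands at 106% of its change in bond order, N2-C4 stands at 41% of its change in bond order and N2-C7 stands at 44% of its change in bond order. The forecast that N2-C4 would be the more advanced of the two forming bonds does not hold: C4-C7 is further along and shorter. The three forming and breaking bonds have made 64% of their change in bond order on average. The blind forecast that the transition state would be late holds: the transition state is late.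

Which way has charge moved between the two molecules? Partner A has given up 0.19 e of charge at the transition state, and partner B has taken up 0.19 e of charge at the transition state. Atom by atom, C4 carries 0.18 e on C4 at the reactant end of the path and 0.42 e on C4 at the transition state. C7 has 0.17 e on C7 at the reactant end of the path and 0.08 e on C7 at the transition state. N2 has -0.10 e on N2 at the reactant end of the path and -0.12 e on N2 at the transition state. Which pairing of frontier orbitals lies closer? The gap from the HOMO of partner A to the LUMO of partner B at B3LYP-D3(BJ)/def2-SVP, 10.8 eV, is larger than the gap from the HOMO of partner B to the LUMO of partner A at B3LYP-D3(BJ)/def2-SVP, 6.0 eV.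

What does the step cost in energy? Barriers are counted from the separated molecules; unless something else is named they are given in electronic energy, in the gas phase, at ωB97M-V/def2-TZVP//B3LYP-D3(BJ)/def2-SVP. On the reshaping of the two molecules, the electronic distortion energy of partner B at B3LYP-D3(BJ)/def2-SVP in the gas phase, 38.3 kcal/mol, is larger than that of partner A, 1.2 kcal/mol. Alongside it stands an electronic interaction energy of 15.8 kcal/mol between the two distorted partners at the transition state at B3LYP-D3(BJ)/def2-SVP in the gas phase.

How high is the barrier itself? In the calculation, on the geometries optimised at B3LYP-D3(BJ)/def2-SVP, the saddle point's and those of the minima on both sides, the barrier in electronic energy above the separated molecules in the gas phase comes to 55.2 kcal/mol at B3LYP-D3(BJ)/def2-SVP, 65.3 kcal/mol at M06-2X/def2-TZVP and 64.4 kcal/mol at ωB97M-V/def2-TZVP. The blind forecast of 56.0 kcal/mol for the barrier in electronic energy above the separated molecules at ωB97M-V/def2-TZVP//B3LYP-D3(BJ)/def2-SVP in the gas phase was 8.4 kcal/mol too low.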